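`C=CC[N:6]=[N+:9]=[N-:2].C[C:7](C1CCC1)=[CH2:4]`

Let us start with what sits on the reacting atoms. On the azide, N6 carries an allyl group and N2 is the bare terminal nitrogen, with N9 between them. On the alkene, C7 bears a methyl group and a cyclobutyl ring, and C4 is a plain methylene end. Here is the step we have on the board: `C=CC[N:6]=[N+:9]=[N-:2].C[C:7](C1CCC1)=[CH2:4]>>C=CC[N:6]1[N:9]=[N:2][CH2:4][C@:7]1(C)C1CCC1`. The step drawn here, read from left to right, is a 1,3-dipolar cycloaddition of an azide to an alkene. N2-C4 and N6-C7 are the two new bonds, and a ring of five atoms closes through N6, N9, N2, C4 and C7.

What height should we pencil in for that? The forecaster reasoned that neither partner was polarised toward the other and that the azide would have to bend. It expected the two groups on C7 to add to the climb. For the energy of the whole step, the forecaster reasoned that two sigma bonds replacing two pi bonds would release energy. It thought the new ring and the quaternary centre at C7 would give some of that back.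

Now we need a convention on the board. Energies are given in electronic energy at ωB97M-V/def2-TZVP//B3LYP-D3(BJ)/def2-SVP in the gas phase and a barrier is counted from the separated molecules, unless something else is named. The climb to the saddle point comes out as a 20.5 kcal/mol barrier above the separated molecules, in electronic energy at ωB97M-V/def2-TZVP//B3LYP-D3(BJ)/def2-SVP in the gas phase. The blind forecast of 21.0 kcal/mol for the barrier in electronic energy above the separated molecules at ωB97M-V/def2-TZVP//B3LYP-D3(BJ)/def2-SVP in the gas phase proved 0.5 kcal/mol too high, which counts as a hit.

We start from that bare electronic value and go through the other kinds of energy in turn. With the zero-point term included we write a 21.3 kcal/mol barrier above the separated molecules, in electronic energy with zero-point energy at ωB97M-V/def2-TZVP//B3LYP-D3(BJ)/def2-SVP in the gas phase. Enthalpy brings us to a 20.8 kcal/mol barrier above the separated molecules, in enthalpy at ωB97M-V/def2-TZVP//B3LYP-D3(BJ)/def2-SVP in the gas phase. The free energy of activation is the free energy of the saddle point minus that of the separated molecules, at a chosen temperature and standard state. The free energy of activation here is a 34.1 kcal/mol barrier above the separated molecules, in free energy (harmonic, 1 atm) at ωB97M-V/def2-TZVP//B3LYP-D3(BJ)/def2-SVP in the gas phase. Changing the treatment of the low modes gives a 34.9 kcal/mol barrier above the separated molecules, in free energy (low modes after Grimme, 1 atm) at ωB97M-V/def2-TZVP//B3LYP-D3(BJ)/def2-SVP in the gas phase. Last on our list is the standard state. The harmonic treatment gives a 32.2 kcal/mol barrier above the separated molecules, in free energy (harmonic, 1 M) at ωB97M-V/def2-TZVP//B3LYP-D3(BJ)/def2-SVP in the gas phase. The low modes after Grimme give a 33.0 kcal/mol barrier above the separated molecules, in free energy (low modes after Grimme, 1 M) at ωB97M-V/def2-TZVP//B3LYP-D3(BJ)/def2-SVP in the gas phase.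

Now we follow the step to its end. The path closes with a -25.6 kcal/mol reaction energy between the minima at the two ends of the path, in electronic energy at ωB97M-V/def2-TZVP//B3LYP-D3(BJ)/def2-SVP in the gas phase. We also write down a -21.5 kcal/mol reaction energy between the minima at the two ends of the path, in electronic energy at B3LYP-D3(BJ)/def2-SVP in the gas phase. The last entry is a -31.6 kcal/mol reaction energy between the separate, relaxed molecules of the two sides, in electronic energy at ωB97M-V/def2-TZVP//B3LYP-D3(BJ)/def2-SVP in the gas phase. As for the energy of the whole step, the blind forecast of -25.0 kcal/mol for the reaction energy in electronic energy between the separate, relaxed molecules of the two sides at ωB97M-V/def2-TZVP//B3LYP-D3(BJ)/def2-SVP in the gas phase proved 6.6 kcal/mol too high.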